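Two bonds have to be made in `CC(=O)/[CH:5]=[N+:7](/C)[O-:6].NC(=O)[CH:4]=[CH2:9]>>CC(=O)[C@@H:5]1[N:7](C)[O:6][CH2:9][C@H:4]1C(N)=O`: C5-C4 and O6-C9, while C5-N7 and C4-C9 each drop to a single bond. As drawn, from left to right, this step is a 1,3-dipolar cycloaddition of a nitrone to an alkene.

The nitrone `CC(=O)/[CH:5]=[N+:7](/C)[O-:6]` has C5 at one end of its three-atom unit and O6 at the other, with N7 between them. C5 carries one hydrogen and an acetyl group and is double-bonded to N7. N7 bears a methyl group and a formal positive charge, and O6, bonded to N7 alone, bears a formal negative charge. The alkene `NC(=O)[CH:4]=[CH2:9]` offers C9 as a methylene end with two hydrogens, and C4 as a carbon with one hydrogen and a primary amide group. The two ends of the nitrone unit are the atoms that take up the two alkene carbons: C5 joins the amide-bearing C4, and O6 joins the methylene carbon C9. What gives way in each molecule is a double bond, and the drawn structures show no bond lost outright. Neither the acetyl carbonyl group nor the amide carbonyl group appears among the bonds that change. The transition state is endo, and at that saddle point C5, C4, C9, O6 and N7 form a ring of five reacting atoms.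

The product `CC(=O)[C@@H:5]1[N:7](C)[O:6][CH2:9][C@H:4]1C(N)=O` holds a new saturated five-membered ring with nitrogen and oxygen as neighbours, and its formal charges are gone. C5 now bears the acetyl group and C4 the amide group as two adjacent stereocentres, and C9 is a ring methylene bonded to O6.

On geometries from B3LYP-D3(BJ)/def2-SVP throughout: electronic energies in the gas phase, with barriers from the complex of the two partners. From the separated molecules this step's barrier at B3LYP-D3(BJ)/def2-SVP reads 1.6 kcal/mol; they first bind to a complex 13.6 kcal/mol below them, and from that complex the barriers here are counted. The depth of the complex is no sharp number here: in a double-zeta basis close partners borrow each other's basis functions, and that lowers both the complex and the transition state by a few kcal/mol against the separated molecules. This step's barrier reads 15.2 kcal/mol at B3LYP-D3(BJ)/def2-SVP and 15.9 kcal/mol at ωB97M-V/def2-TZVP, a move by +0.7 kcal/mol. Eight of ten of the 386 steps of its class computed alike show a move between +1.4 kcal/mol and +4.1 kcal/mol, with a median of +2.8 kcal/mol: this step lies under the lower end of that span. Add the class's median to a barrier at B3LYP-D3(BJ)/def2-SVP: in eight of ten or more of these steps the sum lay within 1.4 kcal/mol of the barrier at ωB97M-V/def2-TZVP; on a next step of the class allow for as much. On this step itself 15.2 kcal/mol with the median added gives 18.0 kcal/mol, 2.1 kcal/mol from the 15.9 kcal/mol at ωB97M-V/def2-TZVP: outside that allowance; taken as it is, the barrier at B3LYP-D3(BJ)/def2-SVP misses that at ωB97M-V/def2-TZVP by 0.7 kcal/mol; this step is itself among the 386 steps counted.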